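The groups beside the reacting atoms can be read from the reaction as drawn: `FC(F)(F)[C:2]1=[C:6](c2ccco2)[C:10](=[O:9])[C:5](=[O:3])[O:4]1>>[O+:3]#[C-:5].FC(F)(F)[C:2](=[O:4])[C:6](c1ccco1)=[C:10]=[O:9]`. As drawn, from left to right, this step is a loss of carbon monoxide from a furan-2,3-dione to an alpha-oxoketene.

The reactant is a five-membered ring of O4, C5, C10, C6 and C2. C5 is a carbonyl carbon that carries O3 and stands between the ring oxygen O4 and C10. C10 is a second carbonyl carbon, carrying O9, and its remaining ring bond goes to C6. A furyl group sits on C6, attached through the furan carbon next to the furan oxygen. C6 is double-bonded to C2, and C2 bears the trifluoromethyl group and is joined to O4.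

Two bonds break, O4-C5 and C5-C10, and both belong to C5. The five-membered ring opens, and no new ring forms. C5-O3 rises to a triple bond, and this pair of atoms is the carbon monoxide. O4-C2 rises to a double bond, which makes C2 a ketone carbon bearing the trifluoromethyl group. C6-C2 drops to a single bond. C10-C6 rises to a double bond, which makes C10 the central carbon of the ketene unit, with C6 on one side and O9 on the other.

One level throughout, B3LYP-D3(BJ)/def2-SVP, gas phase, geometries and harmonic frequencies included; in this class one molecule passes through the saddle point; each barrier is taken from the reactant at its lowest located minimum. To the electronic barrier is added the change in zero-point energy, the energy that a molecule's vibrations keep even at absolute zero. -2.9 kcal/mol: that is the correction of this step, whose barrier is 30.9 kcal/mol in electronic energy and 28.0 kcal/mol with zero-point energy. -2.8 kcal/mol is the median correction over 337 of the class's steps, and -3.0 kcal/mol to -2.6 kcal/mol holds four in five of them; the step told here lies inside that range. With 2.8 kcal/mol taken off, the electronic barrier met the barrier with zero-point energy within 0.2 kcal/mol in at least four of five counted steps; the same serves for a further step of the class. Checked on this step itself: 28.1 kcal/mol from the rule, 28.0 kcal/mol from the calculation, a distance of 0.1 kcal/mol, inside the margin.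

How often such an estimate holds was counted on some computed cases of the class; for further cases it may hold less often.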